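The question: how does the step `C1CC1[N+:2](=[CH2:7])[O-:6].FC(F)[C:9]#[CH:8]>>FC(F)[C:9]1=[CH:8][CH2:7][N:2](C2CC2)[O:6]1` run along its path, how high is its barrier, and where does its transition state lie?

The answer starts from the drawn structures. In the left-hand partner, N2 carries a cyclopropyl group and the formal positive charge. O6 is bonded to N2 and carries the formal negative charge, and C7 is a methylene end tied to N2 by a double bond. The cyclopropyl group therefore stands next to both O6 and C7. In the right-hand partner, C8 is the terminal carbon of the triple bond and bears one hydrogen, while C9 bears the difluoromethyl group. The two fluorine atoms sit on the carbon next to C9, and that carbon also bears one hydrogen.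

Two bonds form, C7-C8 and O6-C9. C7-N2 drops to a single bond, and C8-C9, a triple bond as drawn, drops to a double bond. The unit of C7, N2 and O6 supplies three ring atoms, and the triple bond supplies two. As drawn, the new ring holds five atoms, in the sequence N2, O6, C9, C8, C7, with the difluoromethyl group on C9 and the cyclopropyl group on N2.

The step drawn here, read from left to right, is a 1,3-dipolar cycloaddition of a nitrone to an alkyne.

What follows is electronic energy at B3LYP-D3(BJ)/def2-SVP in the gas phase wherever nothing else is named, with each barrier counted from the complex of the two partners. Likewise, the bond orders are of Wiberg's kind, in the IAO basis.

How far apart do C7 and C8, and O6 and C9, stand near the start of the stretch in which the bonds change? At 1% of the stretch of the path in which the bonds change the electronic energy at B3LYP-D3(BJ)/def2-SVP in the gas phase is 4.3 kcal/mol above the complex of the two partners, with C7-C8 at 2.68 Å (bond order 0.06), O6-C9 at 2.49 Å (0.06).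

How high is the climb to the transition state? The calculation gives a barrier of 12.2 kcal/mol in electronic energy above the complex of the two partners at B3LYP-D3(BJ)/def2-SVP in the gas phase. Beside it stands a barrier of 15.5 kcal/mol in electronic energy above the complex of the two partners at ωB97M-V/def2-TZVP//B3LYP-D3(BJ)/def2-SVP in the gas phase.

Where on the path does the transition state lie? The transition state comes at 40% of the stretch of the path in which the bonds change.

How far have the bond changes come at that point? Judged by how far the bond changes have come at the transition state, 32% on average (under 40% early, over 60% late), the transition state is early; the per cent of the stretch says where it lies on the way, which is another measure. The path runs in one stage.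

What lengths and bond orders do C7-C8 and O6-C9 reach near the close of the stretch? At 97% of the stretch of the path in which the bonds change the electronic energy at B3LYP-D3(BJ)/def2-SVP in the gas phase is 30.0 kcal/mol below the complex of the two partners, with C7-C8 at 1.55 Å (bond order 0.98), O6-C9 at 1.48 Å (0.95).

The point at 97% of that stretch is not the path's end: its energy stands 12.8 kcal/mol above the minimum at the product end of the path. The step has a reaction energy of -42.8 kcal/mol in electronic energy between the minima at the two ends of the path at B3LYP-D3(BJ)/def2-SVP in the gas phase.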